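In `N#[C:7][NH:3][CH:8]=[O:4]>>[H]/[N:3]=[CH:8]/[O:4][C:7]#N`, C7-O4 has to be made and N3-C7 has to be broken. A carbon-oxygen bond forms, a carbon-nitrogen bond breaks, a carbon-nitrogen single bond becomes a double bond and a carbon-oxygen double bond becomes a single bond: this step and the other members of its class, steps that start from one molecule, taken from two public data sets and computed anew, share this pattern of bonds. Of a structure only the changing bonds, and which of them have an atom in common, decide on membership; 10 non-hydrogen atoms is the largest member's size. The reactant is a formamide whose nitrogen carries a cyano group. N3 has three partners: its one hydrogen, the formyl carbon C8 and the cyano carbon C7. C8 bears one hydrogen and is doubly bonded to the carbonyl oxygen O4, a terminal atom with C8 as its sole partner. C7 is triply bonded to the nitrile nitrogen and singly bonded to N3. The atoms N3, C8 and O4 make up a chain of three, with the cyano group on its nitrogen end, and the new bond joins C7 to the oxygen end of that chain. Reactant and product are isomers. N3-C8 rises to a double bond and C8-O4 drops to a single bond. The product is a cyanate: O4 now links C8 to the cyano group, and N3 bears its hydrogen and the double bond to C8. At the saddle point the reacting atoms N3, C8, O4 and C7 form a ring of four atoms. Gas phase, electronic energies, barriers from the minimum at the reactant end of the path; the geometries come from B3LYP-D3(BJ)/def2-SVP. +0.1 kcal/mol: by so much this step's barrier moves from B3LYP/def2-SVP, 60.1 kcal/mol, to B3LYP-D3(BJ)/def2-SVP, 60.2 kcal/mol. For that change the class's median is +0.3 kcal/mol over 122 steps computed alike; eight of ten lie between -0.5 kcal/mol and +1.0 kcal/mol; this step lies inside that span. In the median the class hardly moves, by +0.3 kcal/mol: what matters is the allowance; take the barrier at B3LYP/def2-SVP of a next step computed alike and add the median of its class; the barrier at B3LYP-D3(BJ)/def2-SVP should lie within 0.8 kcal/mol of that: in the class itself that held for eight of ten or more of the steps. This step's own two misses: 0.1 kcal/mol with nothing added, 0.2 kcal/mol with the median added (60.4 kcal/mol against 60.2 kcal/mol); the second is within the allowance; here the barrier at B3LYP/def2-SVP taken as it is lies nearer than the sum. This step is itself among the 122 steps counted.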